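In the reaction `c1ccc([CH:9]=[N+:1]=[N-:4])cc1.C[C:6]#[C:7]CO>>C[C:6]1=[C:7](CO)[N:4]=[N:1][C@H:9]1c1ccccc1` the diazo carbon C9 carries a hydrogen and a phenyl group, while the alkyne `C[C:6]#[C:7]CO` carries a methyl group on C6 and a hydroxymethyl group on C7. The second member of the pair starts from `C[CH:9]=[N+:1]=[N-:4]`, with a methyl group in place of the phenyl group on C9, and meets the same alkyne. Two bonds form, C9-C6 and N4-C7, and a ring of five atoms closes. C9-N1 drops to a single bond, and C6-C7 drops to a double bond. The changed group stands directly on C9, an atom of a forming bond.

From the structures one would expect the methyl member to have the lower barrier. The forecaster reasoned that a phenyl group on C9 would conjugate with the diazo unit and would stabilize the ground state of the dipole. It reasoned that C9 would lose part of this conjugation on bonding to C6 at the transition state. The forecaster argued that conjugation surrendered on the way to the transition state should raise the barrier. A methyl group would not compete for electron density at C9. The forecaster guessed at the width of the gap between the two barriers as well.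

Unless something else is named, barriers are counted from the separated molecules and given in electronic energy, in the gas phase, at ωB97M-V/def2-TZVP//B3LYP-D3(BJ)/def2-SVP. On the order of the two barriers, the blind forecast that the methyl member would have the lower barrier holds: the barrier in electronic energy above the separated molecules at ωB97M-V/def2-TZVP//B3LYP-D3(BJ)/def2-SVP in the gas phase for the methyl member, 15.2 kcal/mol, is lower than that for the phenyl member, 16.4 kcal/mol. The blind forecast of 2.5 kcal/mol for the gap by which the methyl member would lie below the other, both barriers taken in electronic energy above the separated molecules at ωB97M-V/def2-TZVP//B3LYP-D3(BJ)/def2-SVP in the gas phase, came out 1.3 kcal/mol too large, which counts as a hit. In the calculation, the barrier in electronic energy above the separated molecules at ωB97M-V/def2-TZVP//B3LYP-D3(BJ)/def2-SVP in the gas phase of the methyl member lies 1.2 kcal/mol below that of the phenyl member. With the energies taken at the level of the geometries, the barrier in electronic energy above the separated molecules at B3LYP-D3(BJ)/def2-SVP in the gas phase for the methyl member, 11.3 kcal/mol, is lower than that for the phenyl member, 12.4 kcal/mol.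

The forming bond at the changed atom is C9-C6, and the forming bond at the other end of the diazo unit is N4-C7. The optimised structure has lengths of 2.25 Å for C9-C6 and 2.29 Å for N4-C7 at the transition state of the phenyl member, and the corresponding saddle point has lengths of 2.25 Å for C9-C6 and 2.38 Å for N4-C7 at the transition state of the methyl member. By bond order is meant the Wiberg bond order in the IAO basis, at B3LYP-D3(BJ)/def2-SVP. The two members are about the same in the C9-C6 distance, the share of its change in bond order that C9-C6 has made and the share of its change in bond order that N4-C7 has made, all at the transition state. Turning to the bond at N4, N4-C7 at the transition state of the phenyl member, 2.29 Å, is shorter than that bond at the transition state of the methyl member, 2.38 Å. As for the place of the saddle point on the path, the transition state is early in both members. The step ends in the five-membered ring, and the reaction energy in electronic energy between the separate, relaxed molecules of the two sides at ωB97M-V/def2-TZVP//B3LYP-D3(BJ)/def2-SVP in the gas phase for the phenyl member, -54.5 kcal/mol, is higher than that for the methyl member, -59.7 kcal/mol.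

Does the N4-C7 distance at the transition state go along with the barrier here? In this pair the lower barrier in electronic energy above the separated molecules at ωB97M-V/def2-TZVP//B3LYP-D3(BJ)/def2-SVP in the gas phase goes with the longer N4-C7 distance at the transition state.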